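For the step `CS(=O)(=O)[N:9]=[N+:8]=[N-:4].C1COC([C:2]#[CH:6])O1>>CS(=O)(=O)[n:9]1[n:8][n:4][c:2](C2OCCO2)[cH:6]1`, what barrier does each level of theory give on one shared set of optimised structures, and how far does each value stand from the value at the level of those structures?

Two bonds have to be made, N9-C6 and N4-C2, and no bond is drawn as breaking. N9 is the azide nitrogen that carries the methanesulfonyl group, N8 is the central nitrogen and N4 is the terminal one. On the alkyne, C6 carries a hydrogen and C2 carries the dioxolane ring. So N9 ends up bonded to the hydrogen-bearing carbon and N4 to the carbon with the dioxolane ring. The product holds a five-membered ring of N9, N8, N4, C2 and C6, with the methanesulfonyl group on N9 and the dioxolane ring on C2. C6-C2 is drawn as a triple bond in the alkyne and as a ring bond in the product.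

The step drawn here, read from left to right, is a 1,3-dipolar cycloaddition of an azide to an alkyne.

The saddle point of this step and the minima on both sides were optimised at B3LYP-D3(BJ)/def2-SVP, and every other level enters as a single point on those geometries. Two questions stand open. How high is the barrier at each level? And how large is the gap between each of those barriers and the barrier at the geometry's own level?

For the energies that come next, unless the sentence names something else, read every energy as electronic energy at B3LYP-D3(BJ)/def2-SVP in the gas phase and every barrier as measured from the complex of the two partners. The starting value for this saddle point is a 24.8 kcal/mol barrier in electronic energy above the complex of the two partners at B3LYP-D3(BJ)/def2-SVP in the gas phase. Four single points stand on these structures, taken one functional after another and one basis set after another. The opening single point yields a 26.7 kcal/mol barrier in electronic energy above the complex of the two partners at M06-2X/6-31G(d)//B3LYP-D3(BJ)/def2-SVP in the gas phase. The second brings a 28.5 kcal/mol barrier in electronic energy above the complex of the two partners at M06-2X/def2-TZVP//B3LYP-D3(BJ)/def2-SVP in the gas phase. The third, with a different functional, yields a 26.1 kcal/mol barrier in electronic energy above the complex of the two partners at ωB97X-D/6-311+G(d,p)//B3LYP-D3(BJ)/def2-SVP in the gas phase. The fourth brings a 26.6 kcal/mol barrier in electronic energy above the complex of the two partners at ωB97X-D/def2-TZVP//B3LYP-D3(BJ)/def2-SVP in the gas phase.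

The same structures also answer a question about the far end of the path: what separates the minimum of the product from the minimum of the starting complex? The geometry's own level has a reaction energy of -58.8 kcal/mol in electronic energy between the minima at the two ends of the path at B3LYP-D3(BJ)/def2-SVP in the gas phase. The opening single point yields a reaction energy of -63.9 kcal/mol in electronic energy between the minima at the two ends of the path at M06-2X/6-31G(d)//B3LYP-D3(BJ)/def2-SVP in the gas phase. The second brings a reaction energy of -57.9 kcal/mol in electronic energy between the minima at the two ends of the path at M06-2X/def2-TZVP//B3LYP-D3(BJ)/def2-SVP in the gas phase. The third yields a reaction energy of -62.8 kcal/mol in electronic energy between the minima at the two ends of the path at ωB97X-D/6-311+G(d,p)//B3LYP-D3(BJ)/def2-SVP in the gas phase. The fourth brings a reaction energy of -62.2 kcal/mol in electronic energy between the minima at the two ends of the path at ωB97X-D/def2-TZVP//B3LYP-D3(BJ)/def2-SVP in the gas phase.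

That leaves the second question, the gaps in the barrier, taken in the same order of levels. For the opening single point, with B3LYP-D3(BJ)/def2-SVP as the reference, M06-2X/6-31G(d)//B3LYP-D3(BJ)/def2-SVP gives a barrier, counted from the complex of the two partners, that is 1.9 kcal/mol higher, in electronic energy in the gas phase. For the second, with B3LYP-D3(BJ)/def2-SVP as the reference, M06-2X/def2-TZVP//B3LYP-D3(BJ)/def2-SVP gives a barrier, counted from the complex of the two partners, that is 3.7 kcal/mol higher, in electronic energy in the gas phase. For the third, with B3LYP-D3(BJ)/def2-SVP as the reference, ωB97X-D/6-311+G(d,p)//B3LYP-D3(BJ)/def2-SVP gives a barrier, counted from the complex of the two partners, that is 1.3 kcal/mol higher, in electronic energy in the gas phase. For the fourth, with B3LYP-D3(BJ)/def2-SVP as the reference, ωB97X-D/def2-TZVP//B3LYP-D3(BJ)/def2-SVP gives a barrier, counted from the complex of the two partners, that is 1.8 kcal/mol higher, in electronic energy in the gas phase.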